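Start with what hangs on the reacting atoms. In the reactant `[H]/N=[C:2](N=C)/[C:7]([OH:5])=[CH:4]\O` the carbon C2 carries an imine nitrogen with its hydrogen and a second nitrogen that is doubly bonded to a methylene end. C2 is attached to C7. C7 bears the hydroxyl oxygen O5 and is drawn with a double bond to C4, and C4 has a hydrogen and a hydroxyl group of its own. In the product `[H]/N=[C:2](\N=C)[CH:4](O)/[C-:7]=[O+:5]/[H]` the same C2, with both nitrogens still on it, is attached to C4. So the new bond C2-C4 forms and the old bond C7-C2 breaks. C4 ends up with four single bonds, while C7 keeps only C4 and O5 as neighbours and is drawn with a negative formal charge, now doubly bonded to a positive O5. The three carbons C2, C7 and C4 are the reacting atoms, and at the transition state they form a ring of three atoms.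

What would one expect from the drawings alone? The forecaster reasoned that a carbon group sliding from one end of a double bond to the other should leave a costly, electron-deficient centre at C7. It reasoned that the hydroxyl oxygen on C7 and the nitrogens on C2 could ease the shift, but that this help should not make up for the bonding given away. The forecaster expected the transition state to be late, with C2 already pulled away from C7. It thought that C7-C2 would stretch first and that C2-C4 would close only afterwards. The forecaster expected one single stage for the whole shift. It also guessed a barrier set mainly by the price of making the product.

Now follow the migrating carbon along the computed path. Two conventions are needed for that: unless something else is named, an energy here is an electronic energy at B3LYP-D3(BJ)/def2-SVP in the gas phase, and a barrier is counted from the minimum at the reactant end of the path. Also, by bond order is meant the Wiberg bond order in the IAO basis, by charge the IAO charge.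

The thing to watch is how C2 stands between its old partner and its new one. 25% into the stretch of the path in which the bonds change, the electronic energy at B3LYP-D3(BJ)/def2-SVP in the gas phase stands at 51.3 kcal/mol above the minimum at the reactant end of the path; C2-C4 is 2.10 Å long (bond order 0.14), C7-C2 is 1.66 Å long (0.87).

Where on this stretch does the top of the hill lie? On the position of the summit, the blind forecast that the transition state would be late does not hold: judged by how far the bond changes have come, the transition state is central.

The height of that summit is the next question. The migration comes with a barrier of 74.7 kcal/mol in electronic energy above the minimum at the reactant end of the path at B3LYP-D3(BJ)/def2-SVP in the gas phase. Single points on the same geometries give a barrier of 70.9 kcal/mol in electronic energy above the minimum at the reactant end of the path at ωB97M-V/def2-TZVP//B3LYP-D3(BJ)/def2-SVP in the gas phase. Set against the path's own figure, the blind forecast of 62.0 kcal/mol for the barrier in electronic energy above the minimum at the reactant end of the path at B3LYP-D3(BJ)/def2-SVP in the gas phase came out 12.7 kcal/mol too low.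

Do the two bonds to C2 change one by one? As to the sequence, the blind forecast that C7-C2 would change before C2-C4 along the path stays open: the calculation does not settle it.

Beyond the summit, look at the same two distances again at the far end of the stretch, where C2 has settled on C4. 99% into the stretch of the path in which the bonds change, the electronic energy at B3LYP-D3(BJ)/def2-SVP in the gas phase stands at 59.9 kcal/mol above the minimum at the reactant end of the path; C2-C4 is 1.55 Å long (bond order 0.88), C7-C2 is 2.30 Å long (0.05).

That leaves the overall form of the path between these two ends. The blind forecast that the path would run in one stage holds: the path has a single stage.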